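Look at `[c:2]1([NH:5][C:6](=[O:4])[CH:3]2CCN(S(c3ccc(cc3C)C)(=O)=O)CC2)[cH:7]cc(c(C(F)(F)F)c1)Cl`, case A. Start at the dimethylphenyl ring, cross the sulfonyl group into the piperidine ring, leave that ring at C3, and you arrive at carbonyl carbon C6, which carries O4 and is bonded to N5. Now look at `[O:8]([C@@H:14](C)[C:10]([NH:15][c:12]1c(C(N)=O)c2c([s:11]1)CCCC2)=[O:9])c1ccc(Cl)cc1`, case B. Start at the chlorophenoxy ring, pass through O8 to C14, which bears a methyl group, and you arrive at carbonyl carbon C10, which carries O9 and is bonded to N15. What is alike at the moving part? Each nitrogen holds a hydrogen and an aromatic ring, and each carbonyl carbon holds a saturated carbon. What differs? N5 sits on C2 of a benzene ring bearing chlorine and a trifluoromethyl group, while N15 sits on C12 of a thiophene ring, beside S11, with an amide group on the neighbouring ring carbon. What moves in both? The step, each time, is a turn about the bond from carbon to nitrogen of an N-aryl amide. Whose figures are these? Both geometries and energies stem from OrbMol v2, which is a neural network potential. Follow case A first. C2 and H5 of case A trade places: C2 is on the side of O4 at the start, H5 at the end. At the start the torsion O4-C6-N5-H5 of case A is about 180°, at the saddle point 69°, at the end about 5°, and the torsion O4-C6-N5-C2 of case A reads -61° at the saddle point, against about 5° at the start and about 180° at the end. At the transition state both groups on N5 of case A lean toward O4, one on each face of the carbonyl plane. C6-N5 of case A reads 1.46 Å in the transition structure, against 1.37 Å at the start and 1.38 Å at the end. C6-C3 of case A reads 1.50 Å in the transition state, against 1.52 Å at the start and 1.52 Å at the end. The angle sum at N5 of case A moves from 360° through about 340° at the saddle to 360°. N5-C2 of case A turns as well on the way: the tilt about N5-C2, counted from flat, of case A moves from about 10° through about 30° at the saddle point to about 50°. Turn to case B. The side of O9 of case B is held by C12 at the start and by H15 at the end. At the start the torsion O9-C10-N15-H15 of case B is about 180°, at the transition state 58°, at the end about 15°, and the torsion angle O9-C10-N15-C12 of case B reads -76° at the saddle point, against about -5° at the start and about 170° at the end. At the transition state C12 and H15 of case B straddle the carbonyl plane and lean toward O9. C10-N15 of case B reads 1.43 Å in the transition state, against 1.36 Å at the start and 1.37 Å at the end. C10-C14 of case B keeps the value 1.53 Å from start to end. The angle sum at N15 of case B reads about 345° at the transition state, against 360° at the start and 356° at the end. H15···O8 of case B moves from 2.3 Å through 3.8 Å at the transition state to 3.9 Å. The group joined through N15-C12 of case B turns as well: the departure from flat about N15-C12 of case B goes from about 10° at the start to about 30° at the transition state and to about 85° at the end. What does the turn cost? Barriers start from the starting minimum, in gas-phase electronic energy. The calculation gives a barrier of 15.5 kcal/mol for case A and a 21.4 kcal/mol barrier for case B. One starting conformer of each molecule was followed. The step of case A ends 2.4 kcal/mol above its start. OrbMol v2 was fitted to ωB97M-V in def2-TZVPD. The step of case B ends 11.9 kcal/mol above its start. Each molecule has one located saddle point here, and others may exist. Your tally also carries 13.1 kcal/mol for the reverse step of case A and 9.5 kcal/mol for the reverse step of case B. Case A passes over a barrier 5.9 kcal/mol lower than that of case B. Now return to the drawings: a benzene ring in one, a thiophene ring in the other, and O8 on the carbon beside the carbonyl in case B alone. These are different molecules, so a gap in barrier need not come from the axis alone.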